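`O=c1o[cH:2][cH:1][c:3](-c2ccccc2)[cH:4]1.CS[C:9]#[CH:6]>>CS[C:9]1=[CH:6][C@@H:4]2C(=O)O[C@H:2]1[CH:1]=[C:3]2c1ccccc1`

`O=c1o[cH:2][cH:1][c:3](-c2ccccc2)[cH:4]1.[CH:6]#[CH:9]>>O=C1O[C@@H:2]2[CH:1]=[C:3](c3ccccc3)[C@H:4]1[CH:6]=[CH:9]2`

The two reactions shown share their class: either one, taken from left to right as drawn, is a Diels-Alder reaction of a 2-pyrone with an alkyne.

Same in both: the left-hand side holds a pyrone, a six-membered ring carrying a phenyl group. Going round the ring: ring oxygen, C2, C1, C3 with the phenyl group, C4, carbonyl carbon. Its partner is an alkyne with C6 and C9 as the triply bonded carbons, and C6 carries a hydrogen in both members. The right-hand side of each reaction is a single molecule, a bridged lactone. C2 and C4 are its bridgeheads, and three bridges of two atoms each span them: C1 and C3; C6 and C9; the ring oxygen and the carbonyl carbon.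

Bond changes, once for both members: two bonds form, C4-C6 and C2-C9. They close a new six-membered ring made of carbon atoms alone. No bond breaks. C6-C9 drops from a triple to a double bond. In the pyrone ring, C4-C3 drops to a single bond, C1-C2 drops to a single bond, and C3-C1 rises to a double bond.

The one group that changes stands on C9. In the methylthio member, C9 carries the methylthio group, attached through sulfur; in the hydrogen member, C9 carries a hydrogen. On the right-hand side that group is still on C9, now a bridge carbon bonded to the bridgehead C2. C9 is an end of both C2-C9 and C6-C9, which puts the group directly on an atom whose bonds change, on each side of the reaction.

Lower means more negative or less positive, and a lower member is named only where the two differ by more than 1.0 kcal/mol; the four numbers rest on the structures optimised in the gas phase; neither the kind of energy nor the level changes: each number is an electronic reaction energy at B3LYP-D3(BJ)/def2-SVP; both reaction energies are defined alike: the difference between the separate, relaxed molecules of the two sides, with the left-hand side subtracted.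

In the gas phase, -40.7 kcal/mol is computed as the reaction energy of the methylthio member, -39.1 kcal/mol as that of the hydrogen member; the methylthio member's reaction energy is the lower of the two, by 1.6 kcal/mol.

The methylthio member has a reaction energy of -39.9 kcal/mol in a conductor-like polarizable continuum model of toluene, the hydrogen member one of -37.7 kcal/mol; the two differ by 2.2 kcal/mol, with the methylthio member the lower.

The difference, the hydrogen member's reaction energy less the methylthio member's, is what a formal exchange would cost or give: the hydrogen member's reaction forwards together with the methylthio member's backwards.

On going from the gas phase to the conductor-like model of toluene the reaction energy of the methylthio member shifts by +0.8 kcal/mol, the one of the hydrogen member by +1.4 kcal/mol; the difference reads +1.6 kcal/mol in the gas phase and +2.2 kcal/mol in the conductor-like model of toluene and so changes by 0.6 kcal/mol.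

For this class the count runs over 533 pairs, which draw on 315 reactions: the median sizes are 1.1 kcal/mol for the shift of a reaction energy and 0.3 kcal/mol for the change of a difference; in eight pairs out of ten the change stays at 0.5 kcal/mol or less; of 414 pairs with a lower member in the gas phase, that member is still the lower in the conductor-like model of toluene in 395, the other one in none, and the call is too close in 19; this pair was itself counted.

Looking ahead to the next pair of this class, estimate the difference in the conductor-like model of toluene by the one in the gas phase; eight times out of ten the two lie within 0.5 kcal/mol; the ranking is kept in 395 of 414 ranked pairs; for a single reaction energy the median shift is 1.1 kcal/mol, two times the difference's 0.3 kcal/mol or more; the accuracy of the continuum model is not what these counts test.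

In this pair the difference changes by 0.6 kcal/mol, outside the rule's 0.5 kcal/mol; and the methylthio member keeps the lower reaction energy from the gas phase to the conductor-like model of toluene.

How often such an estimate holds was counted on some computed cases of the class; for further cases it may hold less often.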